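I read the drawing first. The reaction is `C/[CH:5]=[CH:9]/[CH:6]=[CH2:4].Clc1ccccc1[CH:1]=[O:2]>>C[C@@H:5]1[CH:9]=[CH:6][CH2:4][O:2][C@@H:1]1c1ccccc1Cl`. The diene `[CH2:4]=[CH:6]/[CH:9]=[CH:5]/C` carries a methyl group on C5 and ends in a bare methylene at C4. The aldehyde `[O:2]=[CH:1]c1ccccc1Cl` has its 2-chlorophenyl group on C1, the carbonyl carbon. The other member keeps that diene and takes the aldehyde `[O:2]=[CH:1]c1ncco1`. There an oxazol-2-yl group stands on C1, joined through a ring carbon that sits between the ring nitrogen and the ring oxygen. That is the one change. It sits on C1 itself, an atom of a new bond. I count two bonds that form: C5-C1 and C4-O2. C1-O2, C5-C9 and C4-C6 drop to single bonds, and C9-C6 rises to a double bond. The reacting atoms make a ring of six atoms at the transition state, endo in each member.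

The forecaster reasoned that a group pulling density out of the carbonyl would speed bond formation. It also reasoned that a large group near C1 would cost something in the endo arrangement. The forecaster expected the chlorine to twist the ring and to stand close to the forming C5-C1 bond. The forecaster thought the oxazol-2-yl ring would be flat and unhindered, and that its nitrogen and oxygen would pull on the carbonyl more strongly. The forecaster concluded that the oxazol-2-yl aldehyde would show the lower barrier, and it guessed the size of the gap.

Here the level is ωB97M-V/def2-TZVP//B3LYP-D3(BJ)/def2-SVP in the gas phase, energies are told in electronic energy and a barrier is measured from the separated molecules, save where something else is named. The blind forecast that the oxazol-2-yl member would have the lower barrier holds: the barrier in electronic energy above the separated molecules at ωB97M-V/def2-TZVP//B3LYP-D3(BJ)/def2-SVP in the gas phase for the oxazol-2-yl member, 22.4 kcal/mol, is lower than that for the 2-chlorophenyl member, 25.2 kcal/mol. As to the margin, the blind forecast of 2.5 kcal/mol for the gap by which the oxazol-2-yl member would lie below the other, both barriers taken in electronic energy above the separated molecules at ωB97M-V/def2-TZVP//B3LYP-D3(BJ)/def2-SVP in the gas phase, came out 0.3 kcal/mol too small, which counts as a hit. I write the effect of the change down plainly: the barrier in electronic energy above the separated molecules at ωB97M-V/def2-TZVP//B3LYP-D3(BJ)/def2-SVP in the gas phase of the oxazol-2-yl member lies 2.8 kcal/mol below that of the 2-chlorophenyl member.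

Now the transition states. The group sits on C1, and I ask about C5-C1 and then C4-O2. The bond orders are of Wiberg's kind, in the IAO basis and the charges are IAO charges, at B3LYP-D3(BJ)/def2-SVP. The two members are about the same in the share of its change in bond order that C5-C1 has made, the share of its change in bond order that C4-O2 has made, the charge on C5, the charge on C4, the charge on C1 and the charge on O2, all at the transition state. I take the 2-chlorophenyl member on its own: C4-O2 and C5-C1 are about equally far along at the transition state of the 2-chlorophenyl member. I place each saddle point on its path: the transition state is central in both members.

Next I go to the end of the step, the six-membered product ring. The reaction energy in electronic energy between the separate, relaxed molecules of the two sides at ωB97M-V/def2-TZVP//B3LYP-D3(BJ)/def2-SVP in the gas phase for the 2-chlorophenyl member, -25.3 kcal/mol, and that for the oxazol-2-yl member, -25.2 kcal/mol, are about the same.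

I go back to the two members once more. The barrier in electronic energy above the separated molecules at B3LYP-D3(BJ)/def2-SVP in the gas phase for the oxazol-2-yl member, 17.4 kcal/mol, is lower than that for the 2-chlorophenyl member, 19.3 kcal/mol.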